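`C[C:5]([O:4][C@@H:3](c1ccc(Cl)cc1)[CH:9]=[CH2:7])=[CH2:2]`

Bonds to make and break: C2-C7 forms and O4-C3 breaks, in `C[C:5]([O:4][C@@H:3](c1ccc(Cl)cc1)[CH:9]=[CH2:7])=[CH2:2]>>C[C:5](=[O:4])[CH2:2][CH2:7]/[CH:9]=[CH:3]\c1ccc(Cl)cc1`.

Reading the left side: O4 links C5 and C3. C5 carries a methyl group and is double-bonded to the methylene end C2. C3 carries the chlorinated aryl ring and the vinyl unit C9 and C7, with C7 as the methylene end. So the new bond joins the two methylene ends, C2 and C7. On the product side, C5-O4 rises to a double bond, C3-C9 rises to a double bond, C2-C5 drops to a single bond and C9-C7 drops to a single bond. The stereocentre drawn at C3 is gone in the product, where C3 is an alkene carbon still holding the aryl ring. At the transition state the reacting atoms form a ring of six atoms, boat in shape.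

The step drawn here, read from left to right, is a Claisen-type [3,3]-sigmatropic rearrangement of an allyl vinyl or allyl aryl ether, sulfide or amine.

What I want pinned down for this saddle point: how high is it, counted from where, and how far does the figure move when the level changes?

Unless something else is named, barriers are counted from the reactant at its lowest located minimum and given in electronic energy, in the gas phase, at ωB97M-V/def2-TZVP//B3LYP-D3(BJ)/def2-SVP.

The saddle point carries a barrier of 35.1 kcal/mol at ωB97M-V/def2-TZVP//B3LYP-D3(BJ)/def2-SVP in the gas phase, in electronic energy, above the reactant at its lowest located minimum.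

Now the zero. The path itself ends at a minimum on the reactant side, and that minimum is a starting point of its own. Counted from there, the same saddle point carries a barrier of 30.2 kcal/mol at ωB97M-V/def2-TZVP//B3LYP-D3(BJ)/def2-SVP in the gas phase, in electronic energy, above the minimum at the reactant end of the path. Same saddle point, two zeros.

Next, hold the geometries and change the level. Level after level on the same structures (the saddle point and the minima on both sides, from B3LYP-D3(BJ)/def2-SVP), the barrier in electronic energy above the reactant at its lowest located minimum in the gas phase reads 28.0 kcal/mol at B3LYP-D3(BJ)/def2-SVP, 36.0 kcal/mol at M06-2X/def2-TZVP, 35.9 kcal/mol at ωB97X-D/def2-SVP and 35.1 kcal/mol at ωB97M-V/def2-TZVP.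

Each shift against the geometry's own level goes into these notes as well. With B3LYP-D3(BJ)/def2-SVP as the reference, M06-2X/def2-TZVP//B3LYP-D3(BJ)/def2-SVP gives a barrier, counted from the reactant at its lowest located minimum, that is 8.0 kcal/mol higher, in electronic energy in the gas phase. Likewise, with B3LYP-D3(BJ)/def2-SVP as the reference, ωB97X-D/def2-SVP//B3LYP-D3(BJ)/def2-SVP gives a barrier, counted from the reactant at its lowest located minimum, that is 7.9 kcal/mol higher, in electronic energy in the gas phase.

Where does the step lead? To the product, with O4 double-bonded to C5 and C3 double-bonded to C9.

The step has a reaction energy of -23.1 kcal/mol at B3LYP-D3(BJ)/def2-SVP in the gas phase, in electronic energy, between the minima at the two ends of the path. It also has a reaction energy of -22.4 kcal/mol at ωB97M-V/def2-TZVP//B3LYP-D3(BJ)/def2-SVP in the gas phase, in electronic energy, between the minima at the two ends of the path.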